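`COc1cccc([C@:1]2(C)[CH:7]=[CH:9][CH2:5]2)c1`

Notes to self, bonds to make and break: what has to happen to C1-C5, C1-C7, C7-C9 and C9-C5 in `COc1cccc([C@:1]2(C)[CH:7]=[CH:9][CH2:5]2)c1>>COc1cccc(/[C:1](C)=[CH:7]\[CH:9]=[CH2:5])c1`? The step drawn here, read from left to right, is an electrocyclic ring opening of a cyclobutene.

Left-hand molecule: the four-membered ring is C1, C7, C9 and C5, closed through C5 back to C1. C7 and C9 share the ring double bond and carry one hydrogen each. C5 is a methylene, joined by single bonds to C9 and to C1. C1 is a quaternary carbon and the drawn stereocentre: its four bonds go to C7, C5, a methyl group and an aryl group. That aryl group is a benzene ring with a methoxy group meta to the point of attachment.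

Now the bond list. All four bonds in question are ring bonds. C1-C5 breaks, and that one break opens the ring; no new connection between atoms appears. C1-C7 rises to a double bond. C9-C5 rises to a double bond. C7-C9 drops to a single bond. So three of the four keep their two atoms joined and change in order alone. The methyl group, the aryl group and the methoxy group keep all their bonds, and no hydrogen moves from one carbon to another.

New in the right-hand molecule: an open chain of four carbons with two double bonds linked through a single bond, a conjugated diene. C1 now has three bonded neighbours and has lost its stereocentre; as drawn, the aryl group on C1 stands on the same side of the double bond as C9. C5 is now a terminal methylene bonded to C9 alone.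

In this class one molecule passes through the saddle point; level, geometries and harmonic frequencies: B3LYP-D3(BJ)/def2-SVP; an ideal gas, 298.15 K, 1 atm; barriers count from the reactant at its lowest located minimum. Added here are the changes in zero-point energy and thermal enthalpy and the entropy term, which is minus the temperature times the change in entropy. 33.1 kcal/mol in electronic energy, 31.1 kcal/mol in free energy: a correction of -2.0 kcal/mol. By itself the entropy term is -0.1 kcal/mol: on one molecule's way to the saddle point, translation and nearly all rotation stay as they were. Four in five of 208 counted reactions of the class show a correction from -2.5 kcal/mol to -1.3 kcal/mol, median -1.8 kcal/mol; here it lies inside that range. What to try on a further reaction of the class: take off 1.8 kcal/mol, allow a margin of 0.7 kcal/mol; at least four cases in five stayed inside that. Here: 33.1 kcal/mol less 1.8 kcal/mol leaves 31.3 kcal/mol, against 31.1 kcal/mol computed: 0.2 kcal/mol apart, inside the margin.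

How often such an estimate holds was counted on some computed cases of the class; for further cases it may hold less often.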